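In `O=C[C@H:7]([C:3]#[CH:1])[O:6][CH:8]=[CH2:9]>>O=C[CH:7]=[C:3]=[CH:1][CH2:9][CH:8]=[O:6]`, the bond to make is C9-C1 and the bond to break is O6-C7. As drawn, from left to right, this step is a propargyl Claisen-type [3,3]-sigmatropic rearrangement to an allene. The reactant has three functional groups around one carbon. C7 is a stereocentre as drawn and carries a hydrogen, a formyl group, an ethynyl group and the oxygen O6. The ethynyl group is C3 triple-bonded to C1, and C1 is the terminal alkyne carbon with its one hydrogen. O6 is an ether oxygen, and its other partner is C8 of a vinyl group: C8 carries one hydrogen and is double-bonded to C9, the methylene end. Read along the backbone, C1, C3, C7, O6, C8 and C9 form an open chain of six atoms, and its two ends, C1 and C9, are the atoms that have to meet. At the saddle point these six reacting atoms form a ring. C9-C1 forms between the chain ends, and O6-C7 breaks in the middle of the chain. Four further bonds change order in the same step. C8-O6 rises to a double bond, and C9-C8 drops to a single bond. C7-C3 rises to a double bond, and C3-C1 drops from triple to double. The formyl group lies outside the six atoms. The product has an allene unit running over C7, C3 and C1: C7 bears its hydrogen and the formyl group, and C1 bears its hydrogen and the new link to C9. C9 is a methylene group between C1 and a new aldehyde carbon, C8, whose oxygen is O6. The product is drawn with no stereo mark. Geometries from B3LYP-D3(BJ)/def2-SVP; on them electronic energies in the gas phase, barriers from the reactant at its lowest located minimum. 26.2 kcal/mol at B3LYP-D3(BJ)/def2-SVP, 32.5 kcal/mol at ωB97M-V/def2-TZVP: this step's barrier moves by +6.3 kcal/mol between the two. Over 112 steps of the class, computed alike, that change has a median of +4.7 kcal/mol; its middle eight tenths run from +4.0 kcal/mol to +6.5 kcal/mol: this step lies inside that span. What to allow for on a next step of this class computed alike: 1.8 kcal/mol around the barrier at B3LYP-D3(BJ)/def2-SVP with the class's median added, as in eight of ten or more of these steps. This step's own sum, 30.9 kcal/mol, misses its barrier at ωB97M-V/def2-TZVP by 1.6 kcal/mol: within the allowance; with nothing added the two barriers lie 6.3 kcal/mol apart; this step is one of the 112 steps counted.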